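The bonds to be made and broken are read from the labels of `COC[C@H:8]1[CH:6]=[CH:1][CH2:2][O:9][C:3]1=O>>COC/[CH:8]=[CH:6]/[CH:1]=[CH2:2].O=[C:3]=[O:9]`. As drawn, from left to right, this step is a retro-hetero-Diels-Alder loss of carbon dioxide from a 3,6-dihydro-2-pyranone to a diene. Two bonds break, C8-C3 and C2-O9, and no pair of atoms acquires a new bond between them. The reactant, `COC[C@H:8]1[CH:6]=[CH:1][CH2:2][O:9][C:3]1=O`, is a six-membered cyclic ester whose ring runs C8, C6, C1, C2, O9, C3. C3 is the carbonyl carbon, bonded to its exocyclic oxygen, to the ring oxygen O9 and to C8. C2 is a methylene carbon bonded to O9 and C1. C8 is the one stereocentre of the drawing, and it carries a hydrogen and a methoxymethyl group. The organic product is `[CH2:2]=[CH:1]/[CH:6]=[CH:8]/COC`. In it, C8-C6 rises to a double bond, C6-C1 drops to a single bond and C1-C2 rises to a double bond. The methoxymethyl group stands on C8 at one end of the diene, C2 is the methylene at the other end, and the C8-C6 double bond is drawn trans. The second product is `O=[C:3]=[O:9]`. There, O9-C3 rises to a double bond, and C3 is bonded to O9 and to the former carbonyl oxygen. A barrier is counted from the reactant at its lowest located minimum; a solvent model enters by single points alone, on the geometries optimised in the gas phase; all barriers rest on electronic energies from B3LYP-D3(BJ)/def2-SVP. In a conductor-like polarizable continuum model of acetonitrile this step's barrier is 38.7 kcal/mol; in the SMD (solvation model based on density) continuum model of acetonitrile it is 39.2 kcal/mol; that makes a shift of +0.5 kcal/mol. Among the steps counted for the class, 493 in all, the shift of the barrier has +0.7 kcal/mol as its median and +0.3 kcal/mol to +1.1 kcal/mol as the span of eight in ten; this step belongs to those counted and lies within that span. If a further step of this class is in question, add 0.7 kcal/mol to the value in the conductor-like model of acetonitrile, and the result estimates that step's barrier in the SMD model of acetonitrile; that estimate has a margin of 0.4 kcal/mol (so far does the span reach from its median); the margin is on the shift alone, not on how true either model is; the margin of this class is larger than half of its median shift (0.4 kcal/mol against 0.7 kcal/mol): in eight of ten counted steps the barrier shifts the same way, by +0.3 kcal/mol at one end and +1.1 kcal/mol at the other. Taking this step as the case, 38.7 kcal/mol plus 0.7 kcal/mol is 39.4 kcal/mol, while the SMD model of acetonitrile gives 39.2 kcal/mol; the gap, 0.2 kcal/mol, lies inside the margin; had nothing been added, 0.5 kcal/mol would lie between the two.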